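`CS(=O)(=O)[N:4]=[N+:2]=[N-:3].CC[C:8]#[C:9]C`

A methylsulfonyl group sits on N4 of the azide, an ethyl group on C8 of the alkyne and a methyl group on C9: `CS(=O)(=O)[N:4]=[N+:2]=[N-:3].CC[C:8]#[C:9]C>>CC[c:8]1[n:4](S(C)(=O)=O)[n:2][n:3][c:9]1C`. The new bonds are N4-C8 and N3-C9. The ring of the product has five atoms. The step drawn here, read from left to right, is a 1,3-dipolar cycloaddition of an azide to an alkyne.

The forecaster reasoned that the sulfonyl group would lower the frontier orbitals of the azide and make it a more electrophilic dipole. That pull should bring the barrier down somewhat next to a plain alkyl azide. The forecaster argued that the alkyl groups on C8 and C9 would raise the alkyne orbitals, which should help such a dipole. Both alkyl groups would also have to bend out of line, and the dipole should bend at N2 as well. The forecaster judged that these gains and costs would leave the barrier a little below that of simple azide and alkyne pairs. It reasoned that two pi bonds would be traded for two new sigma bonds and that the new ring would add stabilization, so the reaction should release a great deal of energy.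

To put numbers on the step, here the level is ωB97M-V/def2-TZVP//B3LYP-D3(BJ)/def2-SVP in the gas phase, energies are told in electronic energy and a barrier is measured from the separated molecules, save where something else is named. The calculation gives a 19.3 kcal/mol barrier above the separated molecules, in electronic energy at ωB97M-V/def2-TZVP//B3LYP-D3(BJ)/def2-SVP in the gas phase. The blind forecast of 18.0 kcal/mol for the barrier in electronic energy above the separated molecules at ωB97M-V/def2-TZVP//B3LYP-D3(BJ)/def2-SVP in the gas phase proved 1.3 kcal/mol too low, which counts as a hit.

Zero-point energy comes in next, with a 20.1 kcal/mol barrier above the separated molecules, in electronic energy with zero-point energy at ωB97M-V/def2-TZVP//B3LYP-D3(BJ)/def2-SVP in the gas phase. Enthalpy stands at a 19.6 kcal/mol barrier above the separated molecules, in enthalpy at ωB97M-V/def2-TZVP//B3LYP-D3(BJ)/def2-SVP in the gas phase. The harmonic treatment of free energy brings a 34.7 kcal/mol barrier above the separated molecules, in free energy (harmonic, 1 atm) at ωB97M-V/def2-TZVP//B3LYP-D3(BJ)/def2-SVP in the gas phase. Going from electronic energy to free energy (harmonic, 1 atm) at B3LYP-D3(BJ)/def2-SVP in the gas phase raises the barrier, counted from the separated molecules, by 15.4 kcal/mol. Treating the low modes after Grimme gives a 34.3 kcal/mol barrier above the separated molecules, in free energy (low modes after Grimme, 1 atm) at ωB97M-V/def2-TZVP//B3LYP-D3(BJ)/def2-SVP in the gas phase. The standard state names the reference concentration at which a free energy is quoted, here a gas pressure or a molarity of dissolved species. The molar standard state gives a 32.8 kcal/mol barrier above the separated molecules, in free energy (harmonic, 1 M) at ωB97M-V/def2-TZVP//B3LYP-D3(BJ)/def2-SVP in the gas phase. With the low modes treated after Grimme, the same standard state gives a 32.4 kcal/mol barrier above the separated molecules, in free energy (low modes after Grimme, 1 M) at ωB97M-V/def2-TZVP//B3LYP-D3(BJ)/def2-SVP in the gas phase.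

The count can also start at the complex that the two molecules form. From that zero, the step has a 25.5 kcal/mol barrier above the complex of the two partners, in electronic energy at ωB97M-V/def2-TZVP//B3LYP-D3(BJ)/def2-SVP in the gas phase. The same zero with the low modes after Grimme gives a 26.1 kcal/mol barrier above the complex of the two partners, in free energy (low modes after Grimme, 1 atm) at ωB97M-V/def2-TZVP//B3LYP-D3(BJ)/def2-SVP in the gas phase.

Where does the step lead? The step ends with a reaction energy of -65.5 kcal/mol between the separate, relaxed molecules of the two sides, in electronic energy at ωB97M-V/def2-TZVP//B3LYP-D3(BJ)/def2-SVP in the gas phase. The blind forecast of -52.0 kcal/mol for the reaction energy in electronic energy between the separate, relaxed molecules of the two sides at ωB97M-V/def2-TZVP//B3LYP-D3(BJ)/def2-SVP in the gas phase proved 13.5 kcal/mol too high. The path shows a reaction energy of -57.5 kcal/mol between the minima at the two ends of the path, in electronic energy at ωB97M-V/def2-TZVP//B3LYP-D3(BJ)/def2-SVP in the gas phase. The path also shows a reaction energy of -55.9 kcal/mol between the minima at the two ends of the path, in electronic energy at B3LYP-D3(BJ)/def2-SVP in the gas phase.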